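Problem as set: take the fragmentation `C/[C:6](=[C:9](/N)O)[NH:8][NH:2][CH3:1]>>[NH:2]=[CH2:1].[H]/[N:8]=[C:6](\C)[CH:9](N)O`. How high is the barrier, and what is the reaction energy? The convention for the answer comes next. The RGD1 data set reports no path followed from this saddle point at a DFT level; it assigned the saddle point to this reaction with a trained classifier. The saddle point and the energies are the set's: electronic energies at B3LYP-D3/TZVP in the gas phase, each side as the set optimised it, each molecule on its own. Ours, at B3LYP-D3(BJ)/def2-SVP on the set's geometries, are the bond orders (Wiberg, IAO basis) and the IAO charges.

Solution. I read the bonds off the drawings. In the reactant H1 sits on the methyl carbon C1, which hangs on N2, and N2 is bonded to N8. In the products the former H1 sits on C9, the carbon bearing the amino and hydroxyl groups. So C9-H1 forms, C1-H1 breaks and N8-N2 breaks. C1-N2 rises to a double bond, N8-C6 rises to a double bond, and C9-C6 drops to a single bond. The reacting atoms make a ring of six at the transition state.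

What would one expect from the structures alone? The forecaster reasoned that the bond between two adjacent nitrogens is weak through lone-pair repulsion, so it should be clearly stretched at the saddle point. The forecaster mistook C1 for an unactivated methyl carbon, though its C-H bonds are α to nitrogen, and thought that giving up a hydrogen from it is the costly part, and that this would keep the barrier from being small. It reasoned that the hydrogen should sit roughly equally distant from its two carbons, with its old bond lengthened only moderately. Weighing the weak bond against the stiff one, the forecaster expected a barrier below that of an all-carbon analogue.

Now the geometry. The optimised saddle point has C9-H1 at 1.63 Å and C1-H1 at 1.25 Å and N8-N2 at 2.42 Å at the transition state. The hydrogen sits nearer to C1 than to C9, against the forecast of roughly equal distances. On the nitrogen-nitrogen distance: the forecast of 1.95 Å for N8-N2 was 0.47 Å too short. The forecast of 1.38 Å for C1-H1 was 0.13 Å too long, which counts as a hit. The bond orders say how far each has changed: N8-N2 has made 74% of its change in bond order, and C1-H1 has made 34% of its change in bond order.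

How high, then? The calculation finds a 29.6 kcal/mol barrier above the reactant. For the height, the blind forecast of 34.0 kcal/mol for the barrier was 4.4 kcal/mol too high. The two products come out with a reaction energy of -7.4 kcal/mol. The way back has a reverse barrier of 37.0 kcal/mol above the separate products.

Answer: a barrier of 29.6 kcal/mol above the reactant at B3LYP-D3/TZVP; a reaction energy of -7.4 kcal/mol at B3LYP-D3/TZVP.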